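I look at the drawing first: `Clc1ccc([N:4]=[N+:7]=[N-:1])cc1.FC(F)C[C:6]#[CH:9]>>FC(F)C[c:6]1[n:4](-c2ccc(Cl)cc2)[n:7][n:1][cH:9]1`. N4 carries the para-chlorophenyl ring. N7 stands in the middle of the azide chain, and N1 stands at its free end. C6 carries a methylene group, and that leads on to the difluoromethyl end. C9 is the terminal alkyne carbon and carries one hydrogen. So N4 meets the substituted carbon and N1 meets the terminal carbon. N4-C6 forms. N1-C9 forms. A ring of five atoms closes, and in the product the chlorophenyl ring on N4 stands next to the side chain on C6.

As drawn, from left to right, this step is a 1,3-dipolar cycloaddition of an azide to an alkyne.

What should this cost? The forecaster reasoned that neither partner was strongly activated. It reasoned that the linear azide must bend and that both pi systems must distort. The forecaster expected the placing of the side chain beside the aryl ring to push the barrier up a bit. And the end of the path? The forecaster expected the step to release energy. It reasoned that two pi bonds were traded for two sigma bonds and that a triazole ring was created.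

Now I fix my terms. The level is ωB97M-V/def2-TZVP//B3LYP-D3(BJ)/def2-SVP in the gas phase, the energies are given in electronic energy and a barrier is counted from the separated molecules, unless something else is named. For this saddle point the calculation gives a barrier that comes to 19.6 kcal/mol above the separated molecules, in electronic energy at ωB97M-V/def2-TZVP//B3LYP-D3(BJ)/def2-SVP in the gas phase. The blind forecast of 27.0 kcal/mol for the barrier in electronic energy above the separated molecules at ωB97M-V/def2-TZVP//B3LYP-D3(BJ)/def2-SVP in the gas phase lies 7.4 kcal/mol over the calculated value.

From where do I count, though? The two partners also form a complex at the reactant end of the path. I take that zero next, and there I find a barrier that comes to 24.7 kcal/mol above the complex of the two partners, in electronic energy at ωB97M-V/def2-TZVP//B3LYP-D3(BJ)/def2-SVP in the gas phase. I check the distance between the two zeros at the level of the geometry. Counted from the complex of the two partners the barrier in electronic energy at B3LYP-D3(BJ)/def2-SVP in the gas phase is 6.5 kcal/mol higher than counted from the separated molecules. The depth of the complex is no sharp number here: in a double-zeta basis close partners borrow each other's basis functions, and that lowers both the complex and the transition state by a few kcal/mol against the separated molecules.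

Now I hold the structures still and swap the method. Level after level on the same structures (the saddle point and the minima on both sides, from B3LYP-D3(BJ)/def2-SVP), the barrier in electronic energy above the separated molecules in the gas phase reads 13.7 kcal/mol at B3LYP-D3(BJ)/def2-SVP, 22.3 kcal/mol at M06-2X/def2-TZVP, 17.8 kcal/mol at ωB97X-D/def2-SVP, 21.3 kcal/mol at ωB97X-D/def2-TZVP and 19.6 kcal/mol at ωB97M-V/def2-TZVP. I take the shifts one at a time. Starting with the small basis, in electronic energy in the gas phase, the change from B3LYP-D3(BJ)/def2-SVP to ωB97X-D/def2-SVP//B3LYP-D3(BJ)/def2-SVP raises the barrier, counted from the separated molecules, by 4.1 kcal/mol. Next, in electronic energy in the gas phase, the change from B3LYP-D3(BJ)/def2-SVP to ωB97X-D/def2-TZVP//B3LYP-D3(BJ)/def2-SVP raises the barrier, counted from the separated molecules, by 7.6 kcal/mol. Then, in electronic energy in the gas phase, the change from B3LYP-D3(BJ)/def2-SVP to M06-2X/def2-TZVP//B3LYP-D3(BJ)/def2-SVP raises the barrier, counted from the separated molecules, by 8.6 kcal/mol.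

The continuum comes last. Going from the gas phase to a conductor-like polarizable continuum model of toluene at B3LYP-D3(BJ)/def2-SVP, in electronic energy, moves the barrier, counted from the separated molecules, by 0.9 kcal/mol: the two values count as about the same. Beside it, going from the gas phase to the SMD (solvation model based on density) continuum model of toluene at B3LYP-D3(BJ)/def2-SVP, in electronic energy, moves the barrier, counted from the separated molecules, by 0.0 kcal/mol: the two values count as about the same. On to the other solvent: going from the gas phase to a conductor-like polarizable continuum model of acetonitrile at B3LYP-D3(BJ)/def2-SVP, in electronic energy, raises the barrier, counted from the separated molecules, by 1.6 kcal/mol. And finally, going from the gas phase to the SMD (solvation model based on density) continuum model of acetonitrile at B3LYP-D3(BJ)/def2-SVP, in electronic energy, moves the barrier, counted from the separated molecules, by 0.6 kcal/mol: the two values count as about the same.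

Where does the step lead? It leads to `FC(F)Cc1cnnn1-c1ccc(Cl)cc1`. The path has a reaction energy of -64.5 kcal/mol between the minima at the two ends of the path, in electronic energy at ωB97M-V/def2-TZVP//B3LYP-D3(BJ)/def2-SVP in the gas phase. The geometry's own level has a reaction energy of -62.5 kcal/mol between the minima at the two ends of the path, in electronic energy at B3LYP-D3(BJ)/def2-SVP in the gas phase. The two sides have a reaction energy of -71.1 kcal/mol between the separate, relaxed molecules of the two sides, in electronic energy at ωB97M-V/def2-TZVP//B3LYP-D3(BJ)/def2-SVP in the gas phase. The blind forecast of -60.0 kcal/mol for the reaction energy in electronic energy between the separate, relaxed molecules of the two sides at ωB97M-V/def2-TZVP//B3LYP-D3(BJ)/def2-SVP in the gas phase lies 11.1 kcal/mol over the calculated value.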